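`C[C:7](=[C:6](\N)[OH:5])/[CH:4]=[CH:1]/C`

I start with the ring. Six atoms carry every change: C1, H5, O5, C6, C7 and C4, and at the saddle point they close into a ring of six.

The starting structure is `C[C:7](=[C:6](\N)[OH:5])/[CH:4]=[CH:1]/C`. O5 holds H5. O5 sits on C6, which also bears the amino group. C6 is drawn double to C7. C7 carries a methyl group and is drawn single to C4. C4 is drawn double to C1, and C1 ends in a methyl group.

Now I move the hydrogen. O5-H5 breaks. C1-H5 forms. That leaves the chain between O5 and C1 to rearrange. C6-O5 rises to a double bond. C6-C7 drops to a single bond. C7-C4 rises to a double bond. C1-C4 drops to a single bond. I check the result against the drawn product, `C/[C:7]([C:6](N)=[O:5])=[CH:4]/[CH2:1]C`. C6 now has a carbonyl oxygen and keeps its amino group. C1 has picked up H5 and is a saturated carbon. The double bond stands between C7 and C4. Good, the bookkeeping closes: two bonds to hydrogen swap, four bonds along the chain shift.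

The saddle point and the minima on both sides were optimised at B3LYP-D3(BJ)/def2-SVP in the gas phase. Every other level is a single point on those structures.

What is open? How high is the climb to the saddle point? How much does that height move when the level changes? Does the reaction energy move as well?

I fix the convention before any energy: what follows is electronic energy at B3LYP-D3(BJ)/def2-SVP in the gas phase wherever nothing else is named, with each barrier counted from the minimum at the reactant end of the path.

Barriers come next, taken level by level. As the calculation gives it, keeping the structures of the saddle point and of the minima on both sides as B3LYP-D3(BJ)/def2-SVP gave them, the barrier in electronic energy above the minimum at the reactant end of the path in the gas phase is 12.3 kcal/mol at B3LYP-D3(BJ)/def2-SVP, 12.5 kcal/mol at B3LYP/def2-SVP, 16.9 kcal/mol at M06-2X/def2-TZVP and 15.7 kcal/mol at ωB97M-V/def2-TZVP.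

Next the reaction energies, in the same order of levels. At the geometry's own level the calculation gives a reaction energy of -19.9 kcal/mol in electronic energy between the minima at the two ends of the path at B3LYP-D3(BJ)/def2-SVP in the gas phase. The next level gives a reaction energy of -20.0 kcal/mol in electronic energy between the minima at the two ends of the path at B3LYP/def2-SVP//B3LYP-D3(BJ)/def2-SVP in the gas phase. Then comes a reaction energy of -18.6 kcal/mol in electronic energy between the minima at the two ends of the path at M06-2X/def2-TZVP//B3LYP-D3(BJ)/def2-SVP in the gas phase. The fourth value is a reaction energy of -20.6 kcal/mol in electronic energy between the minima at the two ends of the path at ωB97M-V/def2-TZVP//B3LYP-D3(BJ)/def2-SVP in the gas phase.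

Now the shifts of the barrier against the geometry's own level. By the calculation, going from B3LYP-D3(BJ)/def2-SVP to B3LYP/def2-SVP//B3LYP-D3(BJ)/def2-SVP, in electronic energy in the gas phase, moves the barrier, counted from the minimum at the reactant end of the path, by 0.2 kcal/mol, which counts as about the same. Then, going from B3LYP-D3(BJ)/def2-SVP to M06-2X/def2-TZVP//B3LYP-D3(BJ)/def2-SVP, in electronic energy in the gas phase, raises the barrier, counted from the minimum at the reactant end of the path, by 4.6 kcal/mol. And by the same calculation, going from B3LYP-D3(BJ)/def2-SVP to ωB97M-V/def2-TZVP//B3LYP-D3(BJ)/def2-SVP, in electronic energy in the gas phase, raises the barrier, counted from the minimum at the reactant end of the path, by 3.4 kcal/mol.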